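`CC(=O)c1cccc[c:3]1[O:4][C:5](C)=[S:8]`

The aryl ring of the reactant carries two substituents on neighbouring ring carbons: an acetyl group on one and, on the adjacent carbon C3, the oxygen O4. O4 links C3 to C5, and C5 bears a methyl group and a double bond to the sulfur S8. The step as drawn is `CC(=O)c1cccc[c:3]1[O:4][C:5](C)=[S:8]>>CC(=O)c1cccc[c:3]1[S:8][C:5](C)=[O:4]`. As drawn, from left to right, this step is a 1,3 shift of an aryl group from oxygen to sulfur in O-aryl thiono compounds. Reading the two structures side by side, C3-S8 forms and C3-O4 breaks in the same step, while O4-C5 rises to a double bond and C5-S8 drops to a single bond. The acetyl group and the methyl group on C5 stand unchanged on both sides.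

What is open can be put as questions. How high does the saddle point between these two structures lie? From which starting point is that height counted? What do other levels of theory give for the same saddle point? And where does the step lead? Here the level is ωB97M-V/def2-TZVP//B3LYP-D3(BJ)/def2-SVP in the gas phase, energies are told in electronic energy and a barrier is measured from the reactant at its lowest located minimum, save where something else is named. For this step, the calculation finds a barrier that comes to 39.5 kcal/mol above the reactant at its lowest located minimum, in electronic energy at ωB97M-V/def2-TZVP//B3LYP-D3(BJ)/def2-SVP in the gas phase.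

The step starts from a single molecule. The path also has a minimum at its reactant end, a starting point of its own. Counted from there, the same saddle point has a barrier that comes to 39.4 kcal/mol above the minimum at the reactant end of the path, in electronic energy at ωB97M-V/def2-TZVP//B3LYP-D3(BJ)/def2-SVP in the gas phase.

The next thing to vary is the level of theory. The barrier in electronic energy above the reactant at its lowest located minimum in the gas phase, always with the saddle point and the minima on both sides as optimised at B3LYP-D3(BJ)/def2-SVP, comes to 38.9 kcal/mol at B3LYP-D3(BJ)/def2-SVP, 36.8 kcal/mol at B3LYP-D3(BJ)/def2-TZVP, 41.7 kcal/mol at M06-2X/6-311+G(d,p), 40.4 kcal/mol at ωB97X-D/def2-TZVP and 39.5 kcal/mol at ωB97M-V/def2-TZVP. How does each of these levels stand against the level of the geometry itself? Going from B3LYP-D3(BJ)/def2-SVP to B3LYP-D3(BJ)/def2-TZVP//B3LYP-D3(BJ)/def2-SVP, in electronic energy in the gas phase, lowers the barrier, counted from the reactant at its lowest located minimum, by 2.1 kcal/mol. In the same comparison, going from B3LYP-D3(BJ)/def2-SVP to M06-2X/6-311+G(d,p)//B3LYP-D3(BJ)/def2-SVP, in electronic energy in the gas phase, raises the barrier, counted from the reactant at its lowest located minimum, by 2.8 kcal/mol, and going from B3LYP-D3(BJ)/def2-SVP to ωB97X-D/def2-TZVP//B3LYP-D3(BJ)/def2-SVP, in electronic energy in the gas phase, raises the barrier, counted from the reactant at its lowest located minimum, by 1.5 kcal/mol.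

The last question concerns the product, with its new bond from C3 to S8. The step has a reaction energy of -9.9 kcal/mol between the minima at the two ends of the path, in electronic energy at ωB97M-V/def2-TZVP//B3LYP-D3(BJ)/def2-SVP in the gas phase. The calculation also gives a reaction energy of -8.7 kcal/mol between the minima at the two ends of the path, in electronic energy at B3LYP-D3(BJ)/def2-SVP in the gas phase.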